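What barrier does this step have, and what does its transition state look like, when one reasons from the structures alone? The forecaster saw the structures, the bonds that change, the level and the medium. It saw no number of the calculation. The reaction as drawn is `CO[c:7]1[cH:2][cH:9]o[cH:4]1.FC(F)C[CH:1]=[O:3]>>CO[C:7]1=[CH:2][C@@H:9]2O[C@H:4]1[O:3][C@H:1]2CC(F)F`. As drawn, from left to right, this step is a hetero-Diels-Alder reaction of a diene with a heterodienophile. In detail, partner A is `CO[c:7]1[cH:2][cH:9]o[cH:4]1`, which bears C2, C4, C7 and C9, and partner B is `[O:3]=[CH:1]CC(F)F`, which bears C1 and O3.

Partner A is a five-membered ring in which C9 and C4 both stand next to the ring oxygen. The methoxy group stands on C7, and the difluoroethyl chain stands on C1. Two bonds form, C9-C1 and C4-O3, and C1-O3 drops to a single bond.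

The forecaster reasoned that the methoxy group would push electron density into the ring. It thought that the difluoroethyl chain would withdraw from the aldehyde. C9 should then attack the electrophilic carbon C1. The forecaster expected C9-C1 to be the shorter forming bond at the transition state. It reasoned that C4-O3 would stay longer since a carbonyl oxygen should be a poor partner for bond formation. The forecaster judged the position of the transition state to be central. The forecaster reasoned that the furan ring would have to surrender its aromatic stabilisation. It argued that an unactivated carbonyl with no catalyst in the gas phase would add to the barrier.

Now the calculation. The level is ωB97M-V/def2-TZVP//B3LYP-D3(BJ)/def2-SVP in the gas phase, the energies are given in electronic energy and a barrier is counted from the separated molecules, unless something else is named. The energy account opens with the shapes that the partners must adopt. The electronic distortion energy of partner B at B3LYP-D3(BJ)/def2-SVP in the gas phase, 21.2 kcal/mol, is smaller than that of partner A, 27.9 kcal/mol. Against these costs stands an electronic interaction energy of -28.5 kcal/mol between the two distorted partners at the transition state at B3LYP-D3(BJ)/def2-SVP in the gas phase. The barrier comes next, and a preliminary value is a 20.5 kcal/mol barrier at B3LYP-D3(BJ)/def2-SVP in the gas phase, in electronic energy, above the separated molecules. The value that answers the question is a 22.5 kcal/mol barrier at ωB97M-V/def2-TZVP//B3LYP-D3(BJ)/def2-SVP in the gas phase, in electronic energy, above the separated molecules. The blind forecast of 28.0 kcal/mol for the barrier in electronic energy above the separated molecules at ωB97M-V/def2-TZVP//B3LYP-D3(BJ)/def2-SVP in the gas phase came out 5.5 kcal/mol too high. For the whole step, the calculation arrives at a -6.9 kcal/mol reaction energy at ωB97M-V/def2-TZVP//B3LYP-D3(BJ)/def2-SVP in the gas phase, in electronic energy, between the separate, relaxed molecules of the two sides.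

The saddle point carries a single imaginary frequency of 483i cm-1, and the path runs in one stage. Its reacting atoms form a ring of six atoms, and the path is exo. C9-C1 makes up 59% of the stretching of the two forming bonds in the imaginary mode, and C4-O3 makes up 41% of the stretching of the two forming bonds in the imaginary mode.

Turning to the geometry, the optimised structure has C9-C1 at 1.86 Å at the transition state. The forecast of 2.08 Å for C9-C1 came out 0.22 Å too long. The carbon-oxygen bond appears with C4-O3 at 2.06 Å. The forecast of 2.40 Å for C4-O3 came out 0.34 Å too long. For scale, the path ends with C9-C1 at 1.57 Å at the product end of the path and C4-O3 at 1.44 Å.

What remains is the electronic state of the saddle point. The charges are IAO charges and the bond orders are of Wiberg's kind, in the IAO basis, at B3LYP-D3(BJ)/def2-SVP. Charge flows between the partners: partner A has given up 0.33 e of charge at the transition state, and partner B has taken up 0.33 e of charge at the transition state. In the ring of partner A, the computed structure has C2-C7 with a bond order of 1.51 at the transition state, C9-C2 with a bond order of 1.20 and C7-C4 with a bond order of 1.20. The carbonyl unit has C1-O3 with a bond order of 1.34.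

How far have the forming bonds come? The bond order of C4-O3 at the transition state, 0.34, is smaller than that of C9-C1, 0.60. C9-C1 has made 63% of its change in bond order at the transition state, and C4-O3 has made 38% of its change in bond order. The two forming bonds have made 51% of their change in bond order on average. The blind forecast that the transition state would be central holds: the saddle point is central.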